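Look first at what sits on the reacting atoms. In `CC(=O)[C:3]#[N+:8][N-:2]C` you find an acetyl group on C3 and a methyl group on N2, and between them N8, which carries the formal positive charge, while N2 carries the formal negative one. In `CC(=O)[C:9](C)=[CH2:1]`, C9 bears an acetyl group and a methyl group, and C1 is a plain methylene end. The whole step, as drawn, is `CC(=O)[C:3]#[N+:8][N-:2]C.CC(=O)[C:9](C)=[CH2:1]>>CC(=O)[C:3]1=[N:8][N:2](C)[CH2:1][C@@:9]1(C)C(C)=O`.

As drawn, from left to right, this step is a 1,3-dipolar cycloaddition of a nitrile imine to an alkene.

Which atom bonds to which? Read it off the labels in the product: two bonds form, C3-C9 and N2-C1. The two carbons that bear acetyl groups are therefore joined, and C9 ends up with four carbon neighbours. The product holds a ring of five atoms: C3, N8, N2, C1 and C9. C9-C1 drops to a single bond. C3-N8 is drawn triple on the left and double on the right, and both nitrogens are neutral as drawn in the product. How high the way is, and how the two bonds share it, the drawing leaves open, so now you need the calculation.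

A word on the numbers: unless something else is named, an energy here is an electronic energy at B3LYP-D3(BJ)/def2-SVP in the gas phase and a barrier is counted from the complex of the two partners. Also, charges are IAO charges and bond orders are Wiberg bond orders in the IAO basis.

Now keep your eye on two pairs of atoms, C3 with C9 and N2 with C1. The point at 2% of the stretch of the path in which the bonds change has an electronic energy at B3LYP-D3(BJ)/def2-SVP in the gas phase of 7.6 kcal/mol above the complex of the two partners, with 2.75 Å for C3-C9 (bond order 0.04), 2.60 Å for N2-C1 (0.07).

Where does the transition state lie? The transition state is reached at 33% of the stretch of the path in which the bonds change. And how high does it stand? The climb comes out as a 10.8 kcal/mol barrier above the complex of the two partners, in electronic energy at B3LYP-D3(BJ)/def2-SVP in the gas phase. Right beside it stands a 12.8 kcal/mol barrier above the complex of the two partners, in electronic energy at ωB97M-V/def2-TZVP//B3LYP-D3(BJ)/def2-SVP in the gas phase.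

Is that transition state early or late? Early or late is judged here by the bond orders: on average the two forming bonds have come 22% of their way at the transition state (early under 40%, late over 60%), which makes it early; the place on the way, in per cent of the stretch, is a second measure.

Do the two new bonds change together or one after the other? Along the path N2-C1 and C3-C9 change together. Along the path the bonds change in one stage. And where does each new bond reach its midpoint? N2-C1 is half changed at 53% of the stretch of the path in which the bonds change, and C3-C9 is half changed at 57% of that stretch.

Now look at C3-C9 and N2-C1 again. The point at 100% of the stretch of the path in which the bonds change has an electronic energy at B3LYP-D3(BJ)/def2-SVP in the gas phase of 41.0 kcal/mol below the complex of the two partners, with 1.68 Å for C3-C9 (bond order 0.89), 1.55 Å for N2-C1 (0.93).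

At 100% of that stretch the path is not yet at its end: the energy there lies 14.9 kcal/mol above the minimum at the product end of the path. For the path as a whole, the calculation gives a -55.9 kcal/mol reaction energy between the minima at the two ends of the path, in electronic energy at B3LYP-D3(BJ)/def2-SVP in the gas phase.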